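Student: How do the bonds and the atoms' charges change when this imino ester turns into a three-membered lactam?

Tutor: Let us begin with the reactant side as drawn, in the whole reaction `C[O:5][C:8](=O)C[N:3]=[C:9](C)C>>C[O:5][C:9](C)(C)[N:3]1C[C:8]1=O`. On the left stands an open chain. At one end is a methyl ester: the carbonyl carbon is C8, and O5 is the ester oxygen that carries the methyl group. A methylene group joins C8 to the nitrogen N3. N3 is doubly bonded to C9, and C9 bears two methyl groups. On the right the methoxy group sits on C9, and N3, the methylene carbon and C8 make a ring of three atoms in which C8 keeps its carbonyl oxygen.

Reading from left to right, C8-N3 forms and C9-O5 forms, C8-O5 breaks, and C9-N3 drops to a single bond. At the transition state the reacting atoms C8, O5, C9 and N3 form a ring of four atoms.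

How far has each of these bonds come at the three places on the path?

Reactant end of the path, transition state, product end: in that order, the Wiberg orders (IAO basis, at B3LYP-D3(BJ)/def2-SVP) of the bonds that change: C8-N3 0.01, 0.41, 1.17; C9-O5 0.00, 0.66, 0.95; C8-O5 1.08, 0.45, 0.01; C9-N3 1.87, 1.15, 0.92.

Which of the bonds that form or break has gone furthest at the top? In the calculation, of the bonds that form or break, C9-O5, which forms, has come furthest at the transition state, 69% of its change in bond order, and C8-N3, which forms, least, 34%. C9-O5 is the bond that ties the methoxy oxygen to the carbon with the two methyl groups. C8-N3 is the bond that closes the small ring between the carbonyl carbon and the nitrogen.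

Now to the atoms themselves. What charge does each of the four carry at the same three places?

Reactant end of the path, transition state, product end: in that order, the labelled atoms' IAO charges, at B3LYP-D3(BJ)/def2-SVP, in e: C8 0.52, 0.47, 0.44; O5 -0.34, -0.33, -0.40; C9 0.20, 0.33, 0.33; N3 -0.30, -0.49, -0.25.

Look at the nitrogen, which stands between the methylene group and C9 in both drawings. The computed charges show that N3 is more negative at the transition state than at either end of the path: by 0.19 e than at the reactant end, by 0.24 e than at the product end. Its neighbour C9 is the imine carbon on the left and the carbon bearing the methoxy group on the right. Here among the labelled atoms C9 has become more positive by 0.13 e on the way to the transition state, more than any other. And what of the four atoms as a set? For them, taken together, the labelled atoms bear more charge, whatever its sign, at the transition state than at either end of the path.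

How high is the climb to this four-membered arrangement? The calculation finds a 69.7 kcal/mol barrier in electronic energy above the minimum at the reactant end of the path at ωB97M-V/def2-TZVP//B3LYP-D3(BJ)/def2-SVP in the gas phase.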